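Which bonds have to be made and broken in `N#C[C:2]1(C#N)[CH2:4][N:6]1c1ccc(-c2ccc(F)cc2)cc1>>N#C[C-:2](C#N)[N+:6](c1ccc(-c2ccc(F)cc2)cc1)=[CH2:4]`? C2-C4 breaks, and that bond is one side of the three-membered ring of C2, C4 and N6. N6-C4 rises to a double bond. C2 carries both cyano groups, N6 carries the fluorinated biaryl group, and C4 is the methylene carbon. On the right, as drawn, N6 bears a formal positive charge and C2 a formal negative one. The step drawn here, read from left to right, is a ring opening of an aziridine to an azomethine ylide.

What has to be known next? How high does the saddle point between these two structures stand, and in what kind of energy is that height quoted? Does the figure depend on that kind of energy? Does it depend on the level of theory? Until a reference is named, "the barrier" is an empty phrase. Unless something else is named, an energy here is an electronic energy at ωB97M-V/def2-TZVP on geometries from B3LYP-D3(BJ)/def2-SVP in the gas phase, and a barrier is counted from the reactant at its lowest located minimum. On those terms the calculation finds a barrier in electronic energy above the reactant at its lowest located minimum at ωB97M-V/def2-TZVP//B3LYP-D3(BJ)/def2-SVP in the gas phase that comes to 32.4 kcal/mol.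

Is that bare figure enough? A molecule vibrates at a minimum and at a saddle point alike. With the zero point included, the step has a barrier in electronic energy with zero-point energy above the reactant at its lowest located minimum at ωB97M-V/def2-TZVP//B3LYP-D3(BJ)/def2-SVP in the gas phase that comes to 31.0 kcal/mol. And once thermal terms enter? Enthalpy puts the step at a barrier in enthalpy above the reactant at its lowest located minimum at ωB97M-V/def2-TZVP//B3LYP-D3(BJ)/def2-SVP in the gas phase that comes to 31.0 kcal/mol.

The next quantity is the one a rate constant answers to: the reversible work of carrying the reactant to the transition state at fixed temperature and pressure. What does that quantity come to here? The harmonic treatment brings a barrier in free energy (harmonic, 1 atm) above the reactant at its lowest located minimum at ωB97M-V/def2-TZVP//B3LYP-D3(BJ)/def2-SVP in the gas phase that comes to 30.8 kcal/mol. Are the low modes a worry? Handled after Grimme, they give a barrier in free energy (low modes after Grimme, 1 atm) above the reactant at its lowest located minimum at ωB97M-V/def2-TZVP//B3LYP-D3(BJ)/def2-SVP in the gas phase that comes to 30.9 kcal/mol. And the standard state? Changing it brings a barrier in free energy (harmonic, 1 M) above the reactant at its lowest located minimum at ωB97M-V/def2-TZVP//B3LYP-D3(BJ)/def2-SVP in the gas phase that comes to 30.8 kcal/mol and a barrier in free energy (low modes after Grimme, 1 M) above the reactant at its lowest located minimum at ωB97M-V/def2-TZVP//B3LYP-D3(BJ)/def2-SVP in the gas phase that comes to 30.9 kcal/mol. What does this passage look like at the level that supplied the geometries? Going from electronic energy to free energy (low modes after Grimme, 1 M) at B3LYP-D3(BJ)/def2-SVP in the gas phase lowers the barrier, counted from the reactant at its lowest located minimum, by 1.5 kcal/mol.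

So much for the kind of energy. What happens to the electronic figure when method and basis are swapped on unchanged geometries? The barrier in electronic energy above the reactant at its lowest located minimum in the gas phase, always with the saddle point and the minima on both sides as optimised at B3LYP-D3(BJ)/def2-SVP, comes to 24.3 kcal/mol at B3LYP-D3(BJ)/def2-SVP, 25.4 kcal/mol at B3LYP/6-31G(d), 30.1 kcal/mol at ωB97X-D/def2-SVP and 32.4 kcal/mol at ωB97M-V/def2-TZVP. How large is each departure from the level that supplied the geometries? Set against B3LYP-D3(BJ)/def2-SVP, B3LYP/6-31G(d)//B3LYP-D3(BJ)/def2-SVP raises the barrier, counted from the reactant at its lowest located minimum, by 1.1 kcal/mol, both in electronic energy in the gas phase. In the second comparison, set against B3LYP-D3(BJ)/def2-SVP, ωB97X-D/def2-SVP//B3LYP-D3(BJ)/def2-SVP raises the barrier, counted from the reactant at its lowest located minimum, by 5.7 kcal/mol, both in electronic energy in the gas phase.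

Where does the path end, once the ring is open? The step has a reaction energy of 6.6 kcal/mol in electronic energy between the minima at the two ends of the path at ωB97M-V/def2-TZVP//B3LYP-D3(BJ)/def2-SVP in the gas phase. It also has a reaction energy of -1.5 kcal/mol in electronic energy between the minima at the two ends of the path at B3LYP-D3(BJ)/def2-SVP in the gas phase.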